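Reading off the drawing, `COC(=O)[C:3]1=[CH:5][CH:6]=[CH:1]C1.FC(F)(F)[CH:8]=[O:7]>>COC(=O)[C@@:3]12C[C@@H:1]([CH:6]=[CH:5]1)[C@H:8](C(F)(F)F)[O:7]2`, the groups at the reacting atoms are these: a methyl ester on C3, one hydrogen each on C1, C5 and C6, and on the aldehyde carbon C8 a trifluoromethyl group and a hydrogen. As drawn, from left to right, this step is a hetero-Diels-Alder reaction of a diene with a heterodienophile. The diene is `COC(=O)[C:3]1=[CH:5][CH:6]=[CH:1]C1`, a five-membered carbon ring. It has one double bond between C3 and C5 and another between C6 and C1, with the single bond C6-C5 joining them. An unlabelled methylene carbon closes the ring between C1 and C3, which makes C1 and C3 the two ends of the diene, and C3 carries no hydrogen. The heterodienophile is `[O:7]=[CH:8]C(F)(F)F`, trifluoroacetaldehyde, and its reacting bond is the carbon-oxygen double bond C8-O7.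

Two bonds form: C1-C8, joining the hydrogen-bearing end of the diene to the aldehyde carbon, and C3-O7, joining the ester-bearing end to the aldehyde oxygen. No bond breaks. In the diene, C1-C6 drops to a single bond, C5-C3 drops to a single bond, and C6-C5 rises to a double bond. In the aldehyde, C8-O7 drops to a single bond. New in the product `COC(=O)[C@:3]12[CH:5]=[CH:6][C@H:1](C1)[C@H:8](C(F)(F)F)[O:7]2` is a six-membered ring of C3, C5, C6, C1, C8 and O7, with the methylene as a bridge between C3 and C1. C3 now bears the ester, O7, C5 and the methylene, while C8 bears the trifluoromethyl group, O7, C1 and a hydrogen. At the saddle point the reacting atoms form a ring of six atoms, and the shape is exo, with the ester's carbonyl group s-cis to the C5-C3 double bond.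

Both barriers are electronic energies in the gas phase, counted from the separated molecules, on geometries from B3LYP-D3(BJ)/def2-SVP. The barrier of this step: 11.0 kcal/mol at B3LYP-D3(BJ)/def2-SVP; 15.5 kcal/mol at ωB97M-V/def2-TZVP; the move, +4.5 kcal/mol. For that change the class's median is +5.2 kcal/mol over 638 steps computed alike; eight of ten lie between +1.3 kcal/mol and +9.4 kcal/mol; this step lies inside that span. Add the class's median to a barrier at B3LYP-D3(BJ)/def2-SVP: in eight of ten or more of these steps the sum lay within 4.2 kcal/mol of the barrier at ωB97M-V/def2-TZVP; on a next step of the class allow for as much. This step's own sum, 16.2 kcal/mol, misses its barrier at ωB97M-V/def2-TZVP by 0.7 kcal/mol: within the allowance.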